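`FC(F)(F)[C:7]([CH:3]=[C:9]=[O:4])=[O:8].[CH:10]#[CH:6]>>FC(F)(F)[c:7]1[cH:3][c:9](=[O:4])[cH:6][cH:10][o:8]1`

`CC(=O)OC[C:7](=[O:8])[CH:3]=[C:9]=[O:4].[CH:10]#[CH:6]>>CC(=O)OC[c:7]1[o:8][cH:10][cH:6][c:9](=[O:4])[cH:3]1`

Read from left to right, both reactions drawn here are of one class: each is a [4+2] cycloaddition of an alpha-oxoketene with an alkyne to a 4H-pyran-4-one.

One change between the two drawings: the group on C7, a trifluoromethyl group in the trifluoromethyl member, an acetoxymethyl group in the acetoxymethyl member. The rest of each oxoketene is shared: C7 is a ketone carbon double-bonded to O8, and it is joined to C3, which carries one hydrogen and is double-bonded to C9, the ketene carbon with O4 on it. The partner in both is the bare alkyne, C10 triple-bonded to C6, each end with one hydrogen. Two bonds form, O8-C10 and C9-C6. No bond breaks outright. Within the chain the drawn bonds shift: O8-C7 drops to a single bond, C7-C3 rises to a double bond, C3-C9 drops to a single bond, and C10-C6 goes from triple to double. The varied group stands on C7, an atom that gains no new partner; C7 is bonded directly to O8, one end of the new O8-C10 bond, and it sits two bonds from C9. In the acetoxymethyl member a methylene carbon links C7 to the acetate oxygen. Each product is a six-membered ring holding one oxygen, running O8, C10, C6, C9, C3, C7, with O4 as the carbonyl oxygen on C9 and the varied group still on C7.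

Electronic energy and the level B3LYP-D3(BJ)/def2-SVP apply to every barrier here; one set of geometries, from the gas phase, serves both media; a gap is called only where it is larger than 1.0 kcal/mol; for either member a barrier is the height above the separated molecules.

The barriers in the gas phase are 13.1 kcal/mol for the trifluoromethyl member and 15.9 kcal/mol for the acetoxymethyl member; the trifluoromethyl member's is the lower by 2.8 kcal/mol.

In a conductor-like polarizable continuum model of toluene the calculation gives 14.6 kcal/mol for the trifluoromethyl member and 17.3 kcal/mol for the acetoxymethyl member; the gap is 2.7 kcal/mol, and the lower barrier is the trifluoromethyl member's.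

The change from the gas phase to the conductor-like model of toluene moves the trifluoromethyl member's barrier by +1.5 kcal/mol and the acetoxymethyl member's by +1.4 kcal/mol; taken as the acetoxymethyl member's barrier less the trifluoromethyl member's, the gap is +2.8 kcal/mol in the gas phase and +2.7 kcal/mol in the conductor-like model of toluene, a move of 0.1 kcal/mol.

Over 299 counted pairs, made of 216 reactions of this class, a gap moves by 0.2 kcal/mol in the median where a barrier moves by 1.4 kcal/mol (sizes alone), and by 0.4 kcal/mol or less in eight pairs of ten; the order that is called in the gas phase, in 196 pairs, stands in the conductor-like model of toluene in 181, is turned round in none and is too close to call in 15; this pair is one of those counted.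

When a further pair of the class is taken up, take the gap in the gas phase as the estimate of the gap in the conductor-like model of toluene, usually to within 0.4 kcal/mol; a single barrier is another matter: its median move, 1.4 kcal/mol, is at least twice the gap's, 0.2 kcal/mol; these numbers leave aside how near the continuum model comes to the truth.

This pair's gap moves by 0.1 kcal/mol, within the allowance of 0.4 kcal/mol; the trifluoromethyl member has the lower barrier in the gas phase and in the conductor-like model of toluene alike: the order holds.

How often such an estimate holds was counted on some computed cases of the class; for further cases it may hold less often.

The gas-phase barriers are better taken from ωB97M-V/def2-TZVP, which on the same geometries gives 21.0 kcal/mol for the trifluoromethyl member and 22.5 kcal/mol for the acetoxymethyl member.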